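`O=C(O)[CH:8]1[NH:9][C:3](=O)[CH:4]1O`

The ring in this case has four atoms as drawn: C8, N9, C3 and C4. C8 carries the carboxylic acid group and is bonded to N9 and to C4. C4 carries the hydroxyl group and is bonded to C3. C3 is the carbonyl carbon of the ring, and it sits between C4 and N9. The reaction as drawn is `O=C(O)[CH:8]1[NH:9][C:3](=O)[CH:4]1O>>O=C(O)/[CH:8]=[CH:4]\O.O=[C:3]=[NH:9]`. C4-C3 and C8-N9 break, while C4-C8 rises to a double bond and N9-C3 rises to a double bond. At the transition state the reacting atoms form a ring of four atoms.

From these structures one would expect both bonds to break in a single stage, with the two stretched to different degrees at the saddle point. The forecaster reasoned that the oxygen lone pair of the hydroxyl group would feed C4 as C4-C3 stretched. It argued that an early break of C8-N9 would place electron deficiency at C8 beside the carboxylic acid group and would be disfavored. C4-C3 was therefore expected to lengthen ahead of C8-N9. The forecaster reasoned that the products would lie not far below the reactant. It concluded that the saddle point should sit roughly midway along the ring opening. The forecaster also argued that losing a carbon-carbon bond and a carbon-nitrogen bond through a four-centre geometry would have to be paid for in the barrier.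

Unless something else is named, an energy here is an electronic energy at B3LYP-D3(BJ)/def2-SVP in the gas phase, and a barrier is counted from the minimum at the reactant end of the path. Bond orders are Wiberg bond orders in the IAO basis.

The bonds to watch are C4-C3 and C8-N9: 51% into the stretch of the path in which the bonds change, the electronic energy at B3LYP-D3(BJ)/def2-SVP in the gas phase stands at 48.4 kcal/mol above the minimum at the reactant end of the path; C4-C3 is 1.71 Å long (bond order 0.64), C8-N9 is 2.26 Å long (0.31).

Where does the transition state lie? The transition state lies at 56% of the stretch of the path in which the bonds change. The blind forecast that the transition state would be central holds: judged by how far the bond changes have come, the transition state is central.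

The saddle point corresponds to a 48.8 kcal/mol barrier in electronic energy above the minimum at the reactant end of the path at B3LYP-D3(BJ)/def2-SVP in the gas phase. Beside it stands a 53.8 kcal/mol barrier in electronic energy above the minimum at the reactant end of the path at ωB97M-V/def2-TZVP//B3LYP-D3(BJ)/def2-SVP in the gas phase. On the height of the climb, the blind forecast of 50.0 kcal/mol for the barrier in electronic energy above the minimum at the reactant end of the path at B3LYP-D3(BJ)/def2-SVP in the gas phase was 1.2 kcal/mol too high, which counts as a hit.

Do the bonds change in one stage or in several? The blind forecast that the path would run in one stage holds: along the path the bonds change in one stage.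

Which of C4-C3 and C8-N9 moves ahead of the other? The forecast that C4-C3 would change before C8-N9 along the path does not hold: along the path C4-C3 lags behind C8-N9. C8-N9 is half changed at 41% of the stretch of the path in which the bonds change, while C4-C3 is half changed at 63% of that stretch.

Back to C4-C3 and C8-N9: 77% into the stretch of the path in which the bonds change, the electronic energy at B3LYP-D3(BJ)/def2-SVP in the gas phase stands at 40.3 kcal/mol above the minimum at the reactant end of the path; C4-C3 is 2.00 Å long (bond order 0.25), C8-N9 is 2.41 Å long (0.04).

At 77% of that stretch the path is not yet at its end: the energy there lies 44.3 kcal/mol above the minimum at the product end of the path. The calculation gives a -4.0 kcal/mol reaction energy in electronic energy between the minima at the two ends of the path at B3LYP-D3(BJ)/def2-SVP in the gas phase.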